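`C=C/[CH:9]=[N+:6](\C)[CH2-:3].CO[C:8]#[CH:7]`

What happens to the barrier of this ring closure when the group on C8 goes from methoxy to ethyl?

Start with the methoxy member as drawn: `C=C/[CH:9]=[N+:6](\C)[CH2-:3].CO[C:8]#[CH:7]>>C=C[C@@H:9]1[N:6](C)[CH2:3][C:8](OC)=[CH:7]1`. The ethyl member keeps `C=C/[CH:9]=[N+:6](/[CH2-:3])C` as one partner and has `[CH:7]#[C:8]CC` as the alkyne. Reading the first partner: C9 is double-bonded to N6, N6 carries the formal plus charge, C3 carries the formal minus charge, and C9 also bears a vinyl group. Two bonds form, C9-C7 and C3-C8, so a five-membered ring closes on C9, N6, C3, C8 and C7. C9-N6 drops to a single bond. C7-C8 is a triple bond in the alkyne and a double bond in the ring. The changed group stands directly on C8, an atom that gains a new bond, and C7 bears only hydrogen.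

Open questions for later me: does the barrier move at all? Does the swap touch C3-C8 alone, or C9-C7 as well? What charge sits on C7 and C8 as the ring closes?

Convention for these notes: unless something else is named, an energy here is an electronic energy at ωB97M-V/def2-TZVP on geometries from B3LYP-D3(BJ)/def2-SVP in the gas phase and a barrier is counted from the separated molecules. Now the barrier itself. From the methoxy member to the ethyl member the barrier in electronic energy above the separated molecules at ωB97M-V/def2-TZVP//B3LYP-D3(BJ)/def2-SVP in the gas phase goes up by 1.9 kcal/mol, from -0.5 kcal/mol to 1.4 kcal/mol.

On to each member's transition state, where the reacting atoms form a ring of five atoms. For what comes next, bond orders are Wiberg bond orders in the IAO basis and charges are IAO charges, at B3LYP-D3(BJ)/def2-SVP. The transition state is early in both members.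

Take C3-C8 to begin with, the new bond on the changed carbon, and ask how far it has come. The two members are about the same in the share of its change in bond order that C3-C8 has made, the charge on C9 and the charge on C3, all at the transition state.

Then the other new bond, C9-C7. The share of its change in bond order that C9-C7 has made at the transition state of the ethyl member, 20%, is larger than that at the transition state of the methoxy member, 13%. Within the ethyl member, C3-C8 and C9-C7 are about equally far along at the transition state of the ethyl member.

Where does the step end, once the ring is closed? The reaction energy in electronic energy between the separate, relaxed molecules of the two sides at ωB97M-V/def2-TZVP//B3LYP-D3(BJ)/def2-SVP in the gas phase for the methoxy member, -94.4 kcal/mol, is lower than that for the ethyl member, -82.8 kcal/mol.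

Back to the transition states for the two alkyne carbons, with C8 bearing the changed group. The charge on C8 at the transition state of the ethyl member, -0.06 e, is more negative than that at the transition state of the methoxy member, 0.12 e. And over on C7, the carbon with the hydrogen? The charge on C7 at the transition state of the ethyl member, -0.27 e, is more positive than that at the transition state of the methoxy member, -0.37 e.

Does the charge on C7 go along with the barrier here?

In this pair the lower barrier in electronic energy above the separated molecules at ωB97M-V/def2-TZVP//B3LYP-D3(BJ)/def2-SVP in the gas phase goes with the more negative charge on C7 at the transition state.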